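The forecaster thought of a single cyclic shift the moment it saw the structures. I start from the same drawing. The reactant is `CO[C:7]([O:1][C@@H:4](C(F)F)[CH:3]=[CH2:9])=[CH2:6]`. O1 links C7 to C4. C7 carries a methoxy group and the methylene C6. C4 carries the difluoromethyl group and the vinyl unit made of C3 and C9. The product is `CO[C:7](=[O:1])[CH2:6][CH2:9]/[CH:3]=[CH:4]/C(F)F`. I read the changes off the two drawings. C6-C9 forms. O1-C4 breaks. C7-O1 rises to a double bond. C4-C3 rises to a double bond. C6-C7 drops to a single bond. C3-C9 drops to a single bond. The reacting atoms O1, C7, C6, C9, C3 and C4 make a ring of six at the transition state, and its shape is a boat.

Now the forecast, step by step. The forecaster reasoned that a boat would cost something extra through eclipsing along the two partial bonds. It thought the methoxy group on C7 would feed the developing carbonyl and should bring the barrier down. The forecaster argued that the difluoromethyl group on C4 would oppose any positive character there as O1-C4 stretches, so the barrier should go back up. Weighing the two effects, the forecaster expected a barrier set by their balance.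

On geometry, the forecaster pictured a saddle point in which breaking would run ahead of making. O1-C4 was expected to be clearly stretched, while C6-C9 was expected to stay long. The forecaster judged both partial bonds to be roughly midway between their end values, so the transition state should be central.

That is the whole forecast. I move to the optimised structure and take the bonds one by one.

I take the new bond to begin with. In the product it is an ordinary single bond, with C6-C9 measuring 1.53 Å at the product end of the path. At the saddle point I find C6-C9 measuring 2.56 Å at the transition state. On that distance, the forecast of 2.28 Å for C6-C9 came out 0.28 Å too short.

Next, the bond that goes. I have O1-C4 measuring 1.44 Å at the reactant end of the path. The saddle point shows O1-C4 measuring 1.86 Å at the transition state. The forecast of 2.05 Å for O1-C4 came out 0.19 Å too long.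

Is this a true saddle point? It has a single imaginary frequency of 438i cm-1. What moves in that mode? O1-C4 makes up 66% of the stretching of the two forming and breaking bonds in the imaginary mode, and C6-C9 makes up 34% of the stretching of the two forming and breaking bonds in the imaginary mode.

Now the height. I need a convention before I quote any energy: unless something else is named, an energy here is an electronic energy at ωB97M-V/def2-TZVP on geometries from B3LYP-D3(BJ)/def2-SVP in the gas phase, and a barrier is counted from the reactant at its lowest located minimum. The reaction as a whole has a reaction energy in electronic energy between the separate, relaxed molecules of the two sides at ωB97M-V/def2-TZVP//B3LYP-D3(BJ)/def2-SVP in the gas phase that comes to -37.2 kcal/mol. The climb to the boat comes out as a barrier of 25.9 kcal/mol in electronic energy above the reactant at its lowest located minimum at ωB97M-V/def2-TZVP//B3LYP-D3(BJ)/def2-SVP in the gas phase. For the height, then: the blind forecast of 30.0 kcal/mol for the barrier in electronic energy above the reactant at its lowest located minimum at ωB97M-V/def2-TZVP//B3LYP-D3(BJ)/def2-SVP in the gas phase came out 4.1 kcal/mol too high.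

One question is left: how far along the saddle point sits. Lengths alone do not tell me that. I want bond orders, and a word on what they mean: the charges are IAO charges and the bond orders are of Wiberg's kind, in the IAO basis, at B3LYP-D3(BJ)/def2-SVP. The breaking bond carries a bond order of 0.47 for O1-C4 at the transition state, and the forming bond carries a bond order of 0.23 for C6-C9. Expressed as progress, O1-C4 has covered 48% of the way to its product bond order, and C6-C9 has covered 23% of the way to its product bond order. The four bonds that only change order come next. I read a bond order of 1.29 for C7-O1 and a bond order of 1.30 for C4-C3. Then I read a bond order of 1.50 for C6-C7 and a bond order of 1.62 for C3-C9. I also check the sequence: along the path O1-C4 changes before C6-C9, and along the path the bonds change in one stage. I close with the overall measure: on average the two forming and breaking bonds stand at 36% of their change in bond order at the transition state. As to where the saddle point lies, the blind forecast that the transition state would be central does not hold: this is an early transition state.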